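On `CC(C)/[CH:6]=[S+:3]/[O-:5]` the carbon C6 carries an isopropyl group and one hydrogen, and it is joined by a double bond to S3, which carries O5. S3 bears the formal positive charge and O5 the formal negative one. On `[CH2:2]=[CH:9]c1ccc(Br)cc1` the vinyl group has two carbons: C9 bears the bromophenyl ring and C2 is a bare methylene end. Either end of the chain C6, S3, O5 can thus meet either end of the vinyl group.

What are the choices? Two bonds form, one at C6 and one at O5, and a ring of five atoms closes. C6-S3 drops to a single bond, and C2-C9 drops to a single bond. In one pair of paths, C6-C2 and O5-C9 form. Its reaction, drawn for the exo member, is `CC(C)/[CH:6]=[S+:3]/[O-:5].Brc1ccc([CH:9]=[CH2:2])cc1>>CC(C)[C@@H:6]1[S:3][O:5][C@@H:9](c2ccc(Br)cc2)[CH2:2]1`. In the other pair, C6-C9 and O5-C2 form. Its reaction, drawn for the endo member, is `CC(C)/[CH:6]=[S+:3]/[O-:5].Brc1ccc([CH:9]=[CH2:2])cc1>>CC(C)[C@@H:6]1[S:3][O:5][CH2:2][C@@H:9]1c1ccc(Br)cc1`. The names of the paths say where the substituted carbon C9 ends up: at oxygen in the first pair, at carbon in the second. Within a pair the same bonds change, and the two paths go by the names exo and endo. The first pair ends at `CC(C)[C@H]1C[C@H](c2ccc(Br)cc2)OS1` and `CC(C)[C@@H]1C[C@H](c2ccc(Br)cc2)OS1`.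

Which order of barriers could one foresee from the structures? The forecaster reasoned that C6 would act as the electrophilic end of the dipole and C2 as the nucleophilic end of the alkene. It reasoned that C9 would develop positive character and that the bromophenyl ring would stabilise it best with C9 bonding to O5. The forecaster argued that joining C6 to the bare C2 would spare one forming bond two substituted carbons. Both paths with the substituted carbon at oxygen should therefore lie below both paths with the substituted carbon at carbon. Within each pair the forecaster judged that the isopropyl group would make the endo approach costlier than the exo approach. The forecaster expected that the barriers would rise from the exo substituted carbon at oxygen path through its endo partner and the exo substituted carbon at carbon path to the endo substituted carbon at carbon path.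

Barriers are counted from the separated molecules; unless something else is named they are given in electronic energy, in the gas phase, at ωB97M-V/def2-TZVP//B3LYP-D3(BJ)/def2-SVP. As to the sequence of the four barriers, the blind forecast that the barriers would rise in the order the exo substituted carbon at oxygen path, the endo substituted carbon at oxygen path, the exo substituted carbon at carbon path and the endo substituted carbon at carbon path does not hold: in rising order of the barrier in electronic energy above the separated molecules at ωB97M-V/def2-TZVP//B3LYP-D3(BJ)/def2-SVP in the gas phase: the endo substituted carbon at oxygen path, 15.5 kcal/mol; the endo substituted carbon at carbon path, 16.8 kcal/mol, and the exo substituted carbon at oxygen path, 17.6 kcal/mol, about the same; the exo substituted carbon at carbon path, 18.8 kcal/mol.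

How far apart are the reacting atoms at each saddle point? The exo path joining C6 to C2 shows lengths of 2.09 Å for C6-C2 and 2.41 Å for O5-C9 at the transition state of the exo substituted carbon at oxygen path. Its endo partner shows lengths of 2.11 Å for C6-C2 and 2.48 Å for O5-C9 at the transition state of the endo substituted carbon at oxygen path. The endo path joining C6 to C9 has lengths of 2.32 Å for C6-C9 and 1.99 Å for O5-C2 at the transition state of the endo substituted carbon at carbon path. Its exo partner has lengths of 2.33 Å for C6-C9 and 2.01 Å for O5-C2 at the transition state of the exo substituted carbon at carbon path.

Charges are IAO charges and bond orders are Wiberg bond orders in the IAO basis, at B3LYP-D3(BJ)/def2-SVP. Within the first pair, at the transition state of the exo substituted carbon at oxygen path, O5-C9 is less advanced than C6-C2, and at the transition state of the endo substituted carbon at oxygen path, C6-C2 is further along than O5-C9. The transition state is early in all four paths.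

The two endo paths allow a direct comparison across the pairs. In the calculation, the barrier in electronic energy above the separated molecules at ωB97M-V/def2-TZVP//B3LYP-D3(BJ)/def2-SVP in the gas phase of the endo substituted carbon at oxygen path lies 1.3 kcal/mol below that of the endo substituted carbon at carbon path. The endo substituted carbon at oxygen path is favoured over the endo substituted carbon at carbon path, of the paths computed. Inside the pair with the substituted carbon at oxygen, the barrier in electronic energy above the separated molecules at ωB97M-V/def2-TZVP//B3LYP-D3(BJ)/def2-SVP in the gas phase of the endo substituted carbon at oxygen path lies 2.1 kcal/mol below that of the exo substituted carbon at oxygen path.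

What does O5 carry at these saddle points? The computed charges come out in rising order of the charge on O5 at the transition state: the endo substituted carbon at oxygen path, -0.75 e, and the exo substituted carbon at oxygen path, -0.74 e, about the same; the exo substituted carbon at carbon path, -0.68 e, and the endo substituted carbon at carbon path, -0.67 e, about the same. Does the charge on O5 go along with the barrier here?

Among the four paths, in every pair that differs in both, the lower barrier in electronic energy above the separated molecules at ωB97M-V/def2-TZVP//B3LYP-D3(BJ)/def2-SVP in the gas phase goes with the more negative charge on O5 at the transition state; in two further pairs the barrier differs though that charge does not.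

Now the reaction energies. The four rings come out in rising order of the reaction energy in electronic energy between the separate, relaxed molecules of the two sides at ωB97M-V/def2-TZVP//B3LYP-D3(BJ)/def2-SVP in the gas phase: the endo substituted carbon at oxygen path, -35.8 kcal/mol, and the exo substituted carbon at oxygen path, -35.7 kcal/mol, about the same; the endo substituted carbon at carbon path, -33.9 kcal/mol, and the exo substituted carbon at carbon path, -33.7 kcal/mol, about the same. Does the reaction energy go along with the barrier here?

Among the four paths, in every pair that differs in both, the lower barrier in electronic energy above the separated molecules at ωB97M-V/def2-TZVP//B3LYP-D3(BJ)/def2-SVP in the gas phase goes with the lower reaction energy between the separate, relaxed molecules of the two sides; in two further pairs the barrier differs though the reaction energy does not.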